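The question is how the step `O=[C:5]1[O:2][C@@H:4]2[CH:6]=[CH:3][C@@:9]1(C(F)(F)F)[C:8](C(F)(F)F)=[CH:1]2>>O=[C:5]=[O:2].FC(F)(F)[c:9]1[cH:3][cH:6][cH:4][cH:1][c:8]1C(F)(F)F` runs: which bonds change, how they change along the path, and how high the barrier stands.

C5 is the carbonyl carbon of the lactone bridge, joined to O2 and to C9. C9 is a quaternary bridgehead carrying a trifluoromethyl group, and C8 next to it carries the second trifluoromethyl group. The other bridgehead, C4, bears a hydrogen and is joined to O2, to C1 and to C6. C8 and C1 share one ring double bond, C6 and C3 the other.

As drawn, from left to right, this step is a retro-Diels-Alder loss of carbon dioxide from the bicyclic adduct of a 2-pyrone and an alkyne.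

Two bonds break, C9-C5 and C4-O2. O2-C5 rises to a double bond. C5 leaves with both its oxygens as `O=C=O`, and the six carbons C1, C3, C4, C6, C8 and C9 remain as the ring of `FC(F)(F)c1ccccc1C(F)(F)F`.

The forecaster reasoned that aromatization and the release of a very stable small molecule would make the step strongly downhill. The forecaster concluded that such a step should have an early transition state. The forecaster expected C4-O2 to lengthen ahead of C9-C5. The carbon-oxygen bond should give way sooner because it would be the more polar one and C4 would sit next to a double bond. The forecaster argued that the trifluoromethyl group on C9 would make the departure of C5 less favourable. The whole change should run in one stage through a single transition state, with no intermediate. The forecaster thought the aromatic gain should hold the barrier to a moderate height.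

For the path, barriers are counted from the minimum at the reactant end of the path; unless something else is named they are given in electronic energy, in the gas phase, at B3LYP-D3(BJ)/def2-SVP. By bond order is meant the Wiberg bond order in the IAO basis.

On the climb, watch C9-C5 and C4-O2: at 23% of the stretch of the path in which the bonds change the electronic energy at B3LYP-D3(BJ)/def2-SVP in the gas phase is 12.5 kcal/mol above the minimum at the reactant end of the path, with C9-C5 at 1.73 Å (bond order 0.70), C4-O2 at 1.77 Å (0.63).

Where does the transition state lie? The transition state lies at 36% of the stretch of the path in which the bonds change. The blind forecast that the transition state would be early does not hold: judged by how far the bond changes have come at the transition state, 41% on average (under 40% early, over 60% late), the transition state is central; the per cent of the stretch says where it lies on the way, which is another measure.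

How high is the transition state? The calculation assigns it a barrier of 20.0 kcal/mol in electronic energy above the minimum at the reactant end of the path at ωB97M-V/def2-TZVP//B3LYP-D3(BJ)/def2-SVP in the gas phase. Beside this stands a barrier of 14.9 kcal/mol in electronic energy above the minimum at the reactant end of the path at B3LYP-D3(BJ)/def2-SVP in the gas phase. The blind forecast of 26.0 kcal/mol for the barrier in electronic energy above the minimum at the reactant end of the path at B3LYP-D3(BJ)/def2-SVP in the gas phase came out 11.1 kcal/mol too high.

On the sequence of the two breaking bonds, the blind forecast that C4-O2 would change before C9-C5 along the path has the numbers leaning in its favour: the bond orders on the climb put C4-O2 ahead, though the lead is not large enough on every measure for a firm call. As for the shape of the path, the forecast that the path would run in one stage holds: along the path the bonds change in one stage.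

Now C9-C5 and C4-O2 once again: at 100% of the stretch of the path in which the bonds change the electronic energy at B3LYP-D3(BJ)/def2-SVP in the gas phase is 25.2 kcal/mol below the minimum at the reactant end of the path, with C9-C5 at 2.41 Å (bond order 0.07), C4-O2 at 2.33 Å (0.02).

The point at 100% of that stretch is not the path's end: its energy stands 30.4 kcal/mol above the minimum at the product end of the path. The step has a -55.6 kcal/mol reaction energy in electronic energy between the minima at the two ends of the path at B3LYP-D3(BJ)/def2-SVP in the gas phase.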